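`C[C:7]1=[CH:6][C:9](=O)[C@:5]1(C)OC(F)(F)F`

The bonds that have to change are C9-C5, C9-C6, C7-C5 and C6-C7, in this step: `C[C:7]1=[CH:6][C:9](=O)[C@:5]1(C)OC(F)(F)F>>C/[C:7]([CH:6]=[C:9]=O)=[C:5](\C)OC(F)(F)F`. C9-C5 breaks, and that is the one bond lost; no bond forms between atoms that were apart. C9-C6 rises to a double bond, C7-C5 rises to a double bond, and C6-C7 drops to a single bond. Reading the left side: a four-membered ring of C5, C7, C6 and C9, with the carbonyl oxygen on C9, a hydrogen on C6, a methyl group on C7, and a methyl group and the trifluoromethoxy group on C5. All those substituents stay in place on the right side, where the ring is gone and an open chain runs from C5 through C7 and C6 to C9. C9 then carries two double bonds, one to C6 and one to oxygen. C5 is drawn as a stereocentre on the left and as a double-bond carbon on the right.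

The step drawn here, read from left to right, is an electrocyclic ring opening of a cyclobutenone to a vinylketene.

The saddle point and the minima on both sides were optimised at B3LYP-D3(BJ)/def2-SVP, and every other level in these notes is a single point on those structures. Open questions for later me: how high does the saddle point stand above the ring? What do the single points give for that very saddle point? How much energy separates the ring from the open chain at each level? And how large is the shift from the geometry's own level to each of the others?

The level is B3LYP-D3(BJ)/def2-SVP in the gas phase and the energies are given in electronic energy, unless something else is named; a barrier is counted from the reactant at its lowest located minimum. The step faces a barrier of 32.3 kcal/mol in electronic energy above the reactant at its lowest located minimum at B3LYP-D3(BJ)/def2-SVP in the gas phase. Now the single points. The first one gives the saddle point a barrier of 34.5 kcal/mol in electronic energy above the reactant at its lowest located minimum at M06-2X/def2-TZVP//B3LYP-D3(BJ)/def2-SVP in the gas phase. The second one gives it a barrier of 33.5 kcal/mol in electronic energy above the reactant at its lowest located minimum at PBE0-D3(BJ)/def2-TZVP//B3LYP-D3(BJ)/def2-SVP in the gas phase.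

Now the two ends of the step, ring and open chain. The starting value is a -3.4 kcal/mol reaction energy in electronic energy between the separate, relaxed molecules of the two sides at B3LYP-D3(BJ)/def2-SVP in the gas phase. The first single point brings a -3.4 kcal/mol reaction energy in electronic energy between the separate, relaxed molecules of the two sides at M06-2X/def2-TZVP//B3LYP-D3(BJ)/def2-SVP in the gas phase. The second brings a -0.5 kcal/mol reaction energy in electronic energy between the separate, relaxed molecules of the two sides at PBE0-D3(BJ)/def2-TZVP//B3LYP-D3(BJ)/def2-SVP in the gas phase.

Back to the saddle point, for the shifts against the geometry's own level. Going from B3LYP-D3(BJ)/def2-SVP to M06-2X/def2-TZVP//B3LYP-D3(BJ)/def2-SVP, in electronic energy in the gas phase, raises the barrier, counted from the reactant at its lowest located minimum, by 2.2 kcal/mol. For the remaining level, going from B3LYP-D3(BJ)/def2-SVP to PBE0-D3(BJ)/def2-TZVP//B3LYP-D3(BJ)/def2-SVP, in electronic energy in the gas phase, raises the barrier, counted from the reactant at its lowest located minimum, by 1.2 kcal/mol.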